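`CC(=O)c1cc[c:3]([N:6]=[N+:9]=[N-:2])[n:7]c1`

Start with what hangs on the ring, the way you would size up any new substrate. The ring is a pyridine, and its ring nitrogen is labelled N7. The carbon right beside that nitrogen, C3, carries the azide: C3 holds N6, N6 holds N9, and N9 holds the end nitrogen, N2. The only other substituent is an acetyl group, a methyl ketone, on the ring carbon para to C3. One unsubstituted ring carbon separates that acetyl-bearing carbon from N7. The remaining three ring positions carry hydrogen, and N7 itself carries no group at all.

Drawn in full, with the reacting atoms labelled, the step is `CC(=O)c1cc[c:3]([N:6]=[N+:9]=[N-:2])[n:7]c1>>CC(=O)c1cc[c:3]2[n:6][n:9][n:2][n:7]2c1`. The step drawn here, read from left to right, is an azide-tetrazole ring closure.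

On the left, the azide is an open chain of three nitrogens, with a formal plus charge on N9 and a formal minus charge on N2. N7 has two neighbours, both of them ring atoms, and one of these is C3. So the azide sits on the atom next to N7, and the end of the chain has a ring nitrogen within reach of a new connection. The one bond that forms is N7-N2, which joins the free end of the chain to the ring nitrogen and gives N7 a third neighbour. Nothing breaks. C3-N6 and N9-N2 connect the same atoms in both structures, and C3-N6 gains double-bond character while N6-N9 drops to a single bond in the product's Kekulé form.

The product has the same atoms as the reactant and carries no formal charges as drawn. It has two fused rings: the original six-membered ring and a new five-membered ring of one carbon and four nitrogens. The two rings share C3 and N7. The acetyl group stays on its carbon of the six-membered ring, and none of its bonds appears among those that change.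

How far a bond has come means the share that it has made of its change in Wiberg bond order between the path's two ends; energies are electronic, at B3LYP-D3(BJ)/def2-SVP, in the gas phase, counted from the minimum at the reactant end of the path. This step's barrier is 20.7 kcal/mol and its reaction energy +2.4 kcal/mol. The saddle point in numbers: N7-N2 1.98 Å (bond order 0.45). The 382 steps of its class, computed alike, have a median of 36% for how far the forming bond has come at the saddle point, and eight of ten lie between 23% and 39%; here it is 37%: this step lies inside that span. These steps split at their median reaction energy, +0.9 kcal/mol: the half with the lower reaction energies has its saddle points at a median of 25%, the other half at 38%: in this class the bonds have come less far at the saddle points of the steps with the lower reaction energies; this step is of the half with the higher reaction energies. Beside two other classes computed alike, from the most downhill on, each with its median reaction energy and the median of how far the bonds have come at its saddle points: a 1,3-dipolar cycloaddition of a nitrone to an alkyne, 223 steps: -43.3 kcal/mol, 31%; a Claisen-type [3,3]-sigmatropic rearrangement of an allyl vinyl or allyl aryl ether, sulfide or amine, 2,117 steps: -16.3 kcal/mol, 44%; this step's class, 382 steps: +0.9 kcal/mol, 36%. On a next step of this step's class allow for 13 points to either side of the class's median: eight of ten or more of its steps lie within that; less far the lower that next step's reaction energy. B3LYP-D3(BJ)/def2-SVP puts this step's reaction energy too high: on the same geometries ωB97M-V/def2-TZVP gives -3.4 kcal/mol. In electronic energy the step is therefore downhill, not uphill. At ωB97M-V/def2-TZVP the median reaction energy for this step's class would be about -5 kcal/mol in place of +0.9 kcal/mol, so over half of the steps counted for it are downhill, not uphill.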